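`C[C:1](=O)/[C:6](N)=[CH:8]\[C:3](N)=O`

Let me start with what sits where. C1 is a carbonyl carbon that bears a methyl group, so it is the carbon of an acetyl group. That acetyl group is bonded to C6. C6 also bears an amino group and carries a double bond to C8. C8 bears one hydrogen and is joined to C3. C3 is the carbon of an amide group: it bears an oxygen and an amino group. So two carbonyl carbons, C1 and C3, stand at the two ends of the run C1, C6, C8, C3.

Here is the reaction as drawn: `C[C:1](=O)/[C:6](N)=[CH:8]\[C:3](N)=O>>C[C:1](=O)[C:3](N)=O.N[C:6]#[CH:8]`.

Now I read the changes off the two sides. C3-C1 forms, and that new bond joins the two carbonyl carbons. C3-C8 breaks. C1-C6 breaks. C6-C8 is drawn double on the left and triple on the right. The right side holds two molecules, `C[C:1](=O)[C:3](N)=O` and `[CH:8]#[C:6]N`. The methyl group and the oxygen stay on C1. C3 keeps its oxygen and its amino group. C6 keeps its amino group, and C8 keeps its hydrogen. The transition state has a ring of four atoms: C1, C6, C8 and C3. I want two things from here: how the bonds move relative to each other, and how high the climb is.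

From the structures one would expect C1-C6 to give way first. The forecaster argued that the amino group on C6 would matter most. The acetyl group should accept electron density as C1 detaches. The forecaster reasoned that the link between the acetyl carbon and the carbon carrying the amino group would be the weakest. It pictured the acetyl group hovering over the remaining unit after that scission. Only then should C1 swing toward C3 and C3-C8 release the alkyne. The forecaster concluded that the path would have two stages: an early bond-breaking stage and a later bond-forming stage. The forecaster reasoned that the step would be strongly uphill, so the transition state should lie late. The forecaster judged that a four-centre rearrangement of carbon-carbon bonds would be costly. It guessed its barrier from that.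

Now I walk the path from the reactant end. What follows is electronic energy at B3LYP-D3(BJ)/def2-SVP in the gas phase wherever nothing else is named, with each barrier counted from the minimum at the reactant end of the path. By bond order is meant the Wiberg bond order in the IAO basis, by charge the IAO charge.

My opening stop is in the ring of four atoms, where I read three distances with their bond orders. 51% into the stretch of the path in which the bonds change, the electronic energy at B3LYP-D3(BJ)/def2-SVP in the gas phase stands at 96.5 kcal/mol above the minimum at the reactant end of the path; C3-C1 is 1.90 Å long (bond order 0.41), C3-C8 is 2.14 Å long (0.35), C1-C6 is 1.55 Å long (0.81).

Where is the top of the climb? The transition state lies at 57% of the stretch of the path in which the bonds change. The blind forecast that the transition state would be late does not hold: judged by how far the bond changes have come, the transition state is central.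

How high is that top? The climb comes out as a 98.6 kcal/mol barrier in electronic energy above the minimum at the reactant end of the path at B3LYP-D3(BJ)/def2-SVP in the gas phase. Beside it I set a 99.6 kcal/mol barrier in electronic energy above the minimum at the reactant end of the path at ωB97M-V/def2-TZVP//B3LYP-D3(BJ)/def2-SVP in the gas phase. The blind forecast of 62.0 kcal/mol for the barrier in electronic energy above the minimum at the reactant end of the path at B3LYP-D3(BJ)/def2-SVP in the gas phase was 36.6 kcal/mol too low.

Now the ring at the saddle point. At the transition state, C3-C1 is further along than C1-C6, and C3-C8 is further along than C1-C6 at the transition state.

Past the top I read the same three distances once more. 74% into the stretch of the path in which the bonds change, the electronic energy at B3LYP-D3(BJ)/def2-SVP in the gas phase stands at 84.4 kcal/mol above the minimum at the reactant end of the path; C3-C1 is 1.64 Å long (bond order 0.80), C3-C8 is 2.35 Å long (0.04), C1-C6 is 1.84 Å long (0.39). The point at 74% of that stretch is not the path's end: its energy stands 44.9 kcal/mol above the minimum at the product end of the path. The calculation gives a reaction energy of 39.5 kcal/mol in electronic energy between the minima at the two ends of the path at B3LYP-D3(BJ)/def2-SVP in the gas phase.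

Do the bonds change together or one after the other? C3-C8 is half changed at 42% of the stretch of the path in which the bonds change. And the new bond at the amide carbon? C3-C1 is half changed at 52% of that stretch. And the breaking bond at the acetyl carbon? C1-C6 is half changed at 70% of that stretch.

Now the sequence. Along the path C1-C6 lags behind C3-C8. The blind forecast that C1-C6 would change before C3-C1 along the path does not hold: along the path C1-C6 lags behind C3-C1.

And the shape of the whole path? The forecast that the path would run in two stages does not hold: the path runs in one stage.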